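Question: how far along its path does the saddle point of the step below lie, how does that go with the reaction energy, and does the step stand with its class?

Answer: in `CC(C)C[C@H:1]1[CH:3]=[CH:5][CH2:7][S@:6](=O)[O:8]1>>CC(C)C/[CH:1]=[CH:3]\[CH:5]=[CH2:7].O=[S:6]=[O:8]` an isobutyl group sits on C1, and no other reacting atom bears an alkyl group. C1 also carries a hydrogen and is joined to O8 and to C3, so it is a stereocentre that bears a ring oxygen and an alkene carbon. C3 and C5 each carry one hydrogen and share the carbon-carbon double bond of the ring. C7 is a methylene group between C5 and S6. S6 carries a doubly bonded oxygen, drawn without a label, and is a stereocentre as well. O8 links S6 to C1 and has no other neighbour. The reactant `CC(C)C[C@H:1]1[CH:3]=[CH:5][CH2:7][S@:6](=O)[O:8]1` is therefore a ring of C1, C3, C5, C7, S6 and O8. On the right of the arrow stand the diene `C=C/C=C\CC(C)C` and `O=S=O`.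

The step drawn here, read from left to right, is a retro-hetero-Diels-Alder loss of sulfur dioxide from a sultine to a diene.

Two bonds break: C7-S6 and C1-O8. Those two breaks open the ring and part the four carbons from the sulfur and its two oxygens. Among the carbons, C3-C1 rises to a double bond. C7-C5 rises to a double bond as well. C5-C3 drops to a single bond. O8-S6 rises to a double bond, and S6 keeps its unlabelled oxygen, so that the sulfur ends with two doubly bonded oxygens. In the diene the isobutyl group stays on C1 and C7 is a methylene end. The double bond C3-C1 is drawn cis, with the isobutyl group and C5 on the same side of it. C1 is a stereocentre in the reactant and an alkene carbon in the diene, and S6 is a stereocentre in the reactant and the centre of a symmetrical molecule on the right. At the saddle point the reacting atoms form a ring of six atoms, and the shape is endo.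

Energies are electronic, at B3LYP-D3(BJ)/def2-SVP in the gas phase, counted from the minimum at the reactant end of the path; how far a bond has come means the share made of its change in Wiberg bond order between the path's two ends. The step has a barrier of 21.8 kcal/mol and a reaction energy of +8.4 kcal/mol. The saddle point has C7-S6 at 2.30 Å (bond order 0.39) and C1-O8 at 2.00 Å (bond order 0.37). At the saddle point the two breaking bonds have come 58% of their way on the mean; its class, 134 steps computed alike, has a median of 55%, with eight of ten from 52% to 57%: this step lies at the upper edge of that span, within a point of its end. Cut in two at their median reaction energy, +6.8 kcal/mol, these steps part so: the less uphill half has its saddle points at a median of 54%, the other half at 56%: in this class the bonds have come less far at the saddle points of the less uphill steps; this step is of the more uphill half. Three classes, computed alike and ordered by their median reaction energies, each with that median and, behind it, the median of how far the bonds have come at its saddle points: a hydroboration of an alkyne by a free monomeric borane, boron and hydrogen adding to one side over four centres, 75 steps: -48.8 kcal/mol, 28%; a 1,3-dipolar cycloaddition of a sulfine (a thiocarbonyl oxide) to an alkene, 498 steps: -32.0 kcal/mol, 37%; this step's class, 134 steps: +6.8 kcal/mol, 55%. In this step's class the bonds have come within 3 points of the class's median in eight of ten or more of the steps: so much to allow for on a next step of the class; less far the less uphill that next step is. At the more reliable ωB97M-V/def2-TZVP the median reaction energy for the 1,3-dipolar cycloaddition of a sulfine to an alkene would be about -28 kcal/mol in place of -32.0 kcal/mol.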